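I read the drawing: `Cc1ccc([N:7]=[N+:1]=[N-:3])cc1.C/[CH:2]=[CH:6]\C=O>>Cc1ccc([N:7]2[N:1]=[N:3][C@H:2](C)[C@@H:6]2C=O)cc1`. N7 carries an aromatic ring, and that ring bears a methyl group para to N7. N3 stands at the other end of the azide chain and carries no substituent. On the alkene, C2 carries a methyl group and C6 carries the carbonyl group.

The step drawn here, read from left to right, is a 1,3-dipolar cycloaddition of an azide to an alkene.

Which bonds must change? N7-C6 forms. N3-C2 forms. That makes two new bonds, and the product has a five-membered ring of N7, N1, N3, C2 and C6. C6-C2 drops to a single bond. N7-N1 drops to a single bond. I commit to that reading and turn to the geometry.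

The saddle point and the minima on both sides were optimised at B3LYP-D3(BJ)/def2-SVP in the gas phase. At the saddle point the reacting atoms form a ring of five atoms. The shape there is s-trans: the oxygen of the carbonyl group on C6 lies on the side of its bond to C6 away from the double bond C6-C2. Every other level is a single point on those geometries.

How high is this saddle point? What does each level give for it? I leave both questions open until I have the energies.

What follows is electronic energy at B3LYP-D3(BJ)/def2-SVP in the gas phase, with each barrier counted from the separated molecules, wherever nothing else is named. The calculation gives a 13.2 kcal/mol barrier in electronic energy above the separated molecules at B3LYP-D3(BJ)/def2-SVP in the gas phase. One single point brings a 19.1 kcal/mol barrier in electronic energy above the separated molecules at B3LYP/6-31G(d)//B3LYP-D3(BJ)/def2-SVP in the gas phase. The second single point brings a 17.3 kcal/mol barrier in electronic energy above the separated molecules at M06-2X/6-311+G(d,p)//B3LYP-D3(BJ)/def2-SVP in the gas phase.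

Now the two sides of the step. Between them I find a reaction energy that comes to -23.6 kcal/mol in electronic energy between the separate, relaxed molecules of the two sides at B3LYP-D3(BJ)/def2-SVP in the gas phase. The first single point returns a reaction energy that comes to -17.5 kcal/mol in electronic energy between the separate, relaxed molecules of the two sides at B3LYP/6-31G(d)//B3LYP-D3(BJ)/def2-SVP in the gas phase. The second returns a reaction energy that comes to -29.2 kcal/mol in electronic energy between the separate, relaxed molecules of the two sides at M06-2X/6-311+G(d,p)//B3LYP-D3(BJ)/def2-SVP in the gas phase.

How far do the two single points lie from the reference? I keep the same order. With B3LYP-D3(BJ)/def2-SVP as the reference, B3LYP/6-31G(d)//B3LYP-D3(BJ)/def2-SVP gives a barrier, counted from the separated molecules, that is 5.9 kcal/mol higher, in electronic energy in the gas phase. And for the remaining level, with B3LYP-D3(BJ)/def2-SVP as the reference, M06-2X/6-311+G(d,p)//B3LYP-D3(BJ)/def2-SVP gives a barrier, counted from the separated molecules, that is 4.1 kcal/mol higher, in electronic energy in the gas phase.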